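In `c1ccc([N+:4](=[CH2:2])[O-:8])cc1` a phenyl group sits on N4, which carries a formal positive charge. O8 carries a formal negative charge, and C2 is a methylene end with no substituent. In `C/[CH:5]=[CH:9]\CC#N` the double bond C5-C9 is cis, with a methyl group on C5 and a cyanomethyl group on C9. The reacting ends of the dipole are C2 and O8, with N4 between them.

Which new bonds are possible? Each end of the dipole can meet either end of the alkene, which gives two pairings. In one, C2-C5 and O8-C9 form, and the ring closes to `C[C@@H:5]1[CH2:2][N:4](c2ccccc2)[O:8][C@@H:9]1CC#N`. In the other, C2-C9 and O8-C5 form, and the ring closes to `C[C@@H:5]1[O:8][N:4](c2ccccc2)[CH2:2][C@@H:9]1CC#N`. In either pairing C2-N4 drops to a single bond, and C5-C9 drops to a single bond. The reacting atoms form a ring of five atoms in every case.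

How many paths does that make? Each pairing can pass through an exo or an endo transition state, with the methyl group as the reference. That makes four paths. Each is named by its shape and by whether the methyl-bearing carbon C5 bonds to carbon or to oxygen.

What might the structures alone suggest? From the structures one would expect the cyanomethyl group to draw electron density from C9 and to give that end the larger substituent. The forecaster reasoned that C2 should engage the methyl-bearing C5 and that O8 should close onto C9. The paths with the methyl-bearing carbon at carbon should then lie below those with it at oxygen. The forecaster argued that an exo approach would keep the methyl and cyanomethyl groups away from the phenyl ring, while an endo approach would have to accept their nearness to it. The forecaster expected that the barriers would rise along the exo path at carbon, the exo path at oxygen, the endo path at carbon and the endo path at oxygen.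

Now the barriers. Here the level is ωB97M-V/def2-TZVP//B3LYP-D3(BJ)/def2-SVP in the gas phase, energies are told in electronic energy and a barrier is measured from the separated molecules, save where something else is named. The blind forecast that the barriers would rise in the order the exo methyl-bearing carbon at carbon path, the exo methyl-bearing carbon at oxygen path, the endo methyl-bearing carbon at carbon path and the endo methyl-bearing carbon at oxygen path does not hold: in rising order of the barrier in electronic energy above the separated molecules at ωB97M-V/def2-TZVP//B3LYP-D3(BJ)/def2-SVP in the gas phase: the exo methyl-bearing carbon at oxygen path, 7.0 kcal/mol, and the exo methyl-bearing carbon at carbon path, 7.3 kcal/mol, and the endo methyl-bearing carbon at oxygen path, 7.7 kcal/mol, about the same; the endo methyl-bearing carbon at carbon path, 9.6 kcal/mol.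

What of the two exo paths? The barrier in electronic energy above the separated molecules at ωB97M-V/def2-TZVP//B3LYP-D3(BJ)/def2-SVP in the gas phase of the exo methyl-bearing carbon at carbon path and that of the exo methyl-bearing carbon at oxygen path lie 0.3 kcal/mol apart, which counts as about the same. The exo methyl-bearing carbon at oxygen path and the exo methyl-bearing carbon at carbon path lie too close to name a winner.

How do the endo paths stand against the exo path at oxygen? The barrier in electronic energy above the separated molecules at ωB97M-V/def2-TZVP//B3LYP-D3(BJ)/def2-SVP in the gas phase of the endo methyl-bearing carbon at oxygen path and that of the exo methyl-bearing carbon at oxygen path lie 0.7 kcal/mol apart, which counts as about the same. The barrier in electronic energy above the separated molecules at ωB97M-V/def2-TZVP//B3LYP-D3(BJ)/def2-SVP in the gas phase of the endo methyl-bearing carbon at carbon path lies 2.6 kcal/mol above that of the exo methyl-bearing carbon at oxygen path. The series as a whole spans a range of 2.6 kcal/mol between the lowest and the highest value of the barrier in electronic energy above the separated molecules at ωB97M-V/def2-TZVP//B3LYP-D3(BJ)/def2-SVP in the gas phase in the series.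

What do the four transition states look like? Bond orders are Wiberg bond orders in the IAO basis, at B3LYP-D3(BJ)/def2-SVP. In the calculation, the transition state is early in all four paths.

One optimised structure has 2.18 Å for C2-C5 and 2.20 Å for O8-C9 at the transition state of the exo methyl-bearing carbon at carbon path. There C2-C5 has covered 38% of the way to its product bond order, and O8-C9 has covered 31% of the way to its product bond order.

The next shows 2.21 Å for C2-C9 and 2.17 Å for O8-C5 at the transition state of the exo methyl-bearing carbon at oxygen path. Here C2-C9 has covered 38% of the way to its product bond order, and O8-C5 has covered 32% of the way to its product bond order.

Then comes 2.17 Å for C2-C5 and 2.22 Å for O8-C9 at the transition state of the endo methyl-bearing carbon at carbon path. In this structure C2-C5 has covered 39% of the way to its product bond order, and O8-C9 has covered 31% of the way to its product bond order.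

The remaining structure has 2.18 Å for C2-C9 and 2.18 Å for O8-C5 at the transition state of the endo methyl-bearing carbon at oxygen path. Here too the bond orders are on their way: C2-C9 has covered 39% of the way to its product bond order, and O8-C5 has covered 33% of the way to its product bond order.

What remains is the far side of the path, the ring products themselves. In rising order of the reaction energy in electronic energy between the separate, relaxed molecules of the two sides at ωB97M-V/def2-TZVP//B3LYP-D3(BJ)/def2-SVP in the gas phase: the endo methyl-bearing carbon at oxygen path, -40.8 kcal/mol, and the exo methyl-bearing carbon at carbon path, -40.7 kcal/mol, and the endo methyl-bearing carbon at carbon path, -40.2 kcal/mol, and the exo methyl-bearing carbon at oxygen path, -40.2 kcal/mol, about the same.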